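In `[H]/N=[C:5]([O:6]N)\[C:2](N)=[CH:3]/N`, C5 carries an imino group and the oxygen O6, and O6 in turn carries an amino group. The neighbouring C2 bears a second amino group and is joined by a double bond to C3, whose other substituents are a third amino group and a hydrogen. The molecule is an open chain of three carbon atoms, with C2 in the middle and C5 and C3 at its ends. The product as drawn is `N=[C:5]=[C:2](N)[CH:3](N)[O:6]N`. A carbon-oxygen bond forms, a carbon-oxygen bond breaks, a carbon-carbon single bond becomes a double bond and a carbon-carbon double bond becomes a single bond: this pattern the step shares with the other members of its class, steps that start from one molecule, all from two public data sets, all recomputed at one level. For the class it counts which bonds change and which of them share an atom, nothing else in the molecule; no member has more than 10 non-hydrogen atoms. The unit that migrates is the aminooxy group, O6 with its amino group, which is bonded to C5 in the reactant and to C3 in the product. C5-O6 breaks and C3-O6 forms in the same step. Within the carbon chain, C2-C3 drops to a single bond and C5-C2 rises to a double bond. At the saddle point, C2, C3, C5 and O6 form a ring of four atoms. New in the product is the cumulated pair of double bonds at C5, which now bears only the imino nitrogen and C2, while C3 has become a saturated carbon bearing O6, an amino group, a hydrogen and C2. One level throughout, B3LYP-D3(BJ)/def2-SVP, geometries and harmonic frequencies included; 298.15 K, an ideal gas at 1 atm; in this class one molecule passes through the saddle point; each barrier is taken from the minimum at the reactant end of the path. A Gibbs free energy of activation adds to the electronic barrier the changes in zero-point energy, thermal enthalpy and, times minus the temperature, entropy. For this step the calculation gives 62.1 kcal/mol in electronic energy and 60.6 kcal/mol in free energy: its correction is -1.5 kcal/mol. 284 of this class's steps give a median correction of -2.2 kcal/mol; their middle four fifths span -3.3 kcal/mol to -0.7 kcal/mol; the step told here lies inside that range. For a further step of the class: its electronic barrier less 2.2 kcal/mol, margin 1.5 kcal/mol: enough in at least four of five counted steps. The rule's answer for this step is 59.9 kcal/mol, the calculated barrier 60.6 kcal/mol; they part by 0.7 kcal/mol: inside the margin.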